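How high is the barrier when a hydrogen on cobalt meets an alkene held on the same metal? The drawing sets out the step, from a cobalt hydride alkene complex to a cobalt alkyl: `[CoH:4]<-1(<-[C-:1]#[O+])(<-[C-]#[O+])(<-[P:3](C)(C)C)<-[CH2:5]=[CH:6]1c1ccc(cc1)-n1cnc2c(c1=O)scc2-c1ccccc1>>[Co:4](<-[P:3](C)(C)C)([CH2:5][CH2:6]c1ccc(-n2cnc3c(csc3c2=O)-c2ccccc2)cc1)(<-[C-]#[O+])<-[C-:1]#[O+]`. The drawing shows an insertion of an alkene into a cobalt-hydrogen bond that gives the linear alkyl. In the starting complex Co4 bears trimethylphosphine and two carbon monoxide ligands, and H4 sits on the metal as a hydride, while the alkene is held side-on through C5 and C6. C1 labels the carbon of a carbonyl ligand, and P3 labels the phosphorus of the phosphine. C5 is the terminal methylene carbon of the alkene, and C6 carries the aryl group. That group is a benzene ring, linked para through a ring nitrogen to a fused system of a pyrimidinone ring and a thiophene ring, and the thiophene bears a phenyl group. In the end form, C5 is bonded to Co4, and C6 is bonded to C5, the former H4 and the aryl group. The moving part is H4 together with the alkene carbons. C6-H4 forms, and Co4-H4 and Co4-C6 pass into an agostic contact. This is a single step of the cycle, from a complex taken as already formed. No other reactive group of the molecule was tried. Behind both geometries and energies stands the neural network potential OrbMol v2; OrbMol v2 imitates ωB97M-V/def2-TZVPD, and a small network taught at that level on similar steps corrected geometries and energies alike. The complex was treated as a singlet throughout. Forms with the ligands rearranged were not computed.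

Which ligand stands beside the hydride, and does it stay there? On Co4, P3 starts beside H4, and at the end it still stands beside H4. How does the alkene lie against the bond it enters? The alkene starts turned across the bond from Co4 to H4 and has not fully lined up at the transition state. Does the metal let go of H4 and C6 in the end form? It is not drawn, but at the end H4 and C6 are still held by Co4, an agostic contact.

How far has H4 travelled at the transition state? Co4-H4 runs from 1.47 Å through 1.50 Å at the saddle to 1.73 Å, and Co4-C6 passes from 2.07 Å through 2.08 Å at the saddle to 2.21 Å. C6-H4 passes from 1.57 Å at the saddle to 1.18 Å in the product form, and the angle Co4-H4-C6 is 85° at the saddle point. What becomes of the alkene bond itself? C6-C5 goes from 1.40 Å in the reactant form to 1.42 Å at the saddle and to 1.51 Å in the product form. How do the metal contacts on the other side of the step behave? Co4-C5 is 2.01 Å at the saddle and 1.94 Å in the product form, and Co4-C1 is 1.81 Å in the reactant form, 1.76 Å at the transition state and 1.75 Å in the product form.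

What does the step cost, and where does it end? Barriers count from the starting form, as gas-phase electronic energy. The step passes over a 10.7 kcal/mol barrier. A single starting conformer lies behind the barrier. The second minimum sits 5.5 kcal/mol above the first, and the product form faces 5.2 kcal/mol for the reverse step. The electronic energies contain no zero-point energy, and a hydrogen moves in this step. The calculation did not choose which carbon ends on cobalt; the drawing set it.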